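On seeing the structures, the forecaster thought of a charged ring that should come apart with hardly a push. The reactant `CC1(C)C[CH-:5][C:1](=[CH2:7])[N+:3]1(C)C` is a five-membered ring that holds a formal negative charge on C5 and a formal positive charge on N3, with C1 between the two and the methylene carbon C7 double-bonded to C1 outside the ring. The product `CC(C)(C[CH:5]=[C:1]=[CH2:7])[N:3](C)C` is an open chain. N3-C1 breaks, the nitrogen is left as a neutral amine with its two methyl groups, and C5-C1 rises to a double bond, so that C1 becomes the middle carbon of an allene.

The forecaster reasoned that a molecule carrying both charges side by side in the gas phase would be high in energy. It reasoned that opening the ring would remove the charge separation, so the step should release a good deal of energy. The forecaster argued that the electron pair on C5 should stand ready next to the double bond to C7, so the new double bond should need hardly any reorganisation. In the forecaster's view the quaternary nitrogen would be a good leaving group, and the allene would cost something but not enough to change the balance. From all this the forecaster expected a low barrier. It expected an early transition state, with N3-C1 stretched only moderately and the negative charge on C5 still largely in place.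

Now the saddle point itself. A word on terms: by bond order is meant the Wiberg bond order in the IAO basis, by charge the IAO charge, at B3LYP-D3(BJ)/def2-SVP on the data set's geometries. The calculation gives N3-C1 measuring 1.74 Å at the transition state and a bond order of 0.62 for N3-C1. On how far that bond has come: N3-C1 has made 29% of its change in bond order. The two carbon-carbon bonds around C1 come next, and the calculation gives a bond order of 1.59 for C5-C1 and a bond order of 1.60 for C7-C1. For the two atoms of the breaking bond it gives C1 with a charge of 0.09 e and N3 with a charge of -0.02 e.

The remaining question is what the ring opening costs and what it gives back. For the energies, the level is B3LYP-D3/TZVP in the gas phase and the energies are given in electronic energy, unless something else is named; a barrier is counted from the reactant as the data set optimised it on its own. Bond orders and charges are ours, at B3LYP-D3(BJ)/def2-SVP on the geometries of the RGD1 data set; the energies are that set's own, at B3LYP-D3/TZVP; the set assigned the saddle point to this reaction with a trained classifier, and it reports no path followed from it at a DFT level. The calculation finds a 1.5 kcal/mol barrier in electronic energy at B3LYP-D3/TZVP in the gas phase (above the reactant as the data set optimised it on its own). For the balance between ring and open chain it gives a reaction energy in electronic energy at B3LYP-D3/TZVP in the gas phase (between the molecules of the two sides, each as the data set optimised it on its own) that comes to -25.1 kcal/mol. Closing the ring again from the amino allene meets a 26.6 kcal/mol reverse barrier in electronic energy at B3LYP-D3/TZVP in the gas phase (above the product as the data set optimised it on its own).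

That leaves the three items to be checked one by one. On the look of the saddle point: the blind forecast that the transition state would be early holds: this is an early transition state. On the length of the breaking bond: the blind forecast of 1.95 Å for N3-C1 at the transition state is 0.21 Å longer than the calculated value. On the height of the climb: the blind forecast of 11.0 kcal/mol for the barrier in electronic energy at B3LYP-D3/TZVP in the gas phase (above the reactant as the data set optimised it on its own) lies 9.5 kcal/mol over the calculated value.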